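Two bonds have to be made in `CS[CH:2]=[C:7]=O.CSC=[C:6]=[O:5]>>CS/C=[C:6]1\[C@@H:2](SC)[C:7](=O)[O:5]1`: C2-C6 and C7-O5. Nothing is broken outright, yet two existing bonds change: C2-C7 drops to a single bond, and C6-O5 drops to a single bond.

Let us read the two partners. They are the same molecule, `CSC=C=O`: a methylthio group on a carbon that is doubly bonded to a second carbon, which in turn is doubly bonded to oxygen. The labels tell you what each copy does. In `CS[CH:2]=[C:7]=O` the reacting atoms are C2, the carbon bearing the methylthio group, and C7, the central carbon of the ketene unit. In `CSC=[C:6]=[O:5]` they are C6, again the central carbon, and O5, its oxygen. Notice the difference: one copy reacts through its carbon-carbon double bond, the other through its carbon-oxygen double bond.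

What do you get when you connect those atoms? Follow the ring round: C2 is bonded to C6, C6 to O5, O5 to C7, and C7 back to C2. The result is `CS/C=[C:6]1\[C@@H:2](SC)[C:7](=O)[O:5]1`. Its ring has four members. Outside the ring, C6 still carries its double bond to the carbon with the second methylthio group, C7 keeps its carbonyl oxygen, and C2 keeps its methylthio group.

The step drawn here, read from left to right, is a [2+2] cycloaddition of two ketenes to a 4-alkylidene beta-lactone (the diketene type).

Two things are open. Where along the path does the transition state lie? And do the two new bonds change together, or one after the other? Both answers lie beyond the drawing. For them we need the calculation.

Two conventions, to begin with. The level is B3LYP-D3(BJ)/def2-SVP in the gas phase and the energies are given in electronic energy, unless something else is named; a barrier is counted from the complex of the two partners. By bond order is meant the Wiberg bond order in the IAO basis.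

Now walk the path from the reactant end. Keep your eye on two pairs of atoms, C2 with C6 and C7 with O5, and on the energy beside them. At 2% of the stretch of the path in which the bonds change the electronic energy at B3LYP-D3(BJ)/def2-SVP in the gas phase is 12.2 kcal/mol above the complex of the two partners, with C2-C6 at 2.43 Å (bond order 0.09), C7-O5 at 2.71 Å (0.02).

Next comes the top of the climb. Where is it? The transition state comes at 44% of the stretch of the path in which the bonds change, and judged by how far the bond changes have come, the transition state is early. How high is it? The climb comes out as a 24.8 kcal/mol barrier in electronic energy above the complex of the two partners at B3LYP-D3(BJ)/def2-SVP in the gas phase, beside a 25.3 kcal/mol barrier in electronic energy above the complex of the two partners at ωB97M-V/def2-TZVP//B3LYP-D3(BJ)/def2-SVP in the gas phase.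

Now the second question. What about the two new bonds? Along the path C7-O5 lags behind C2-C6. Each bond has its own place on the stretch: C2-C6 reaches half of its change at 37% of the stretch of the path in which the bonds change, and C7-O5 reaches half of its change at 71% of that stretch. At the saddle point, at the transition state, C7-O5 is less advanced than C2-C6. How many stages does the path have? The path runs in one stage.

Now go past the transition state and look at the same two pairs of atoms again, C2 with C6 and C7 with O5. At 74% of the stretch of the path in which the bonds change the electronic energy at B3LYP-D3(BJ)/def2-SVP in the gas phase is 14.1 kcal/mol above the complex of the two partners, with C2-C6 at 1.55 Å (bond order 0.90), C7-O5 at 1.83 Å (0.54). At 74% of that stretch the path is not yet at its end: the energy there lies 34.6 kcal/mol above the minimum at the product end of the path. For the step as drawn, the calculation gives a -20.5 kcal/mol reaction energy in electronic energy between the minima at the two ends of the path at B3LYP-D3(BJ)/def2-SVP in the gas phase.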